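Look at the chloro reaction as drawn: `Cl/[CH:9]=[CH:4]\[CH:6]=[CH2:8].FC(F)[CH:2]=[O:7]>>FC(F)[C@H:2]1[CH2:8][CH:6]=[CH:4][C@@H:9](Cl)[O:7]1`. The diene `[CH2:8]=[CH:6]/[CH:4]=[CH:9]\Cl` has a chlorine on C9, one of its two end carbons, and bare hydrogens on the other end, C8. The aldehyde `[O:7]=[CH:2]C(F)F` has a difluoromethyl group on its carbonyl carbon C2. The methoxy member uses the same aldehyde and the same carbon skeleton, with the diene `[CH2:8]=[CH:6]/[CH:4]=[CH:9]\OC`. The one change sits right on a reacting atom, C9. C8-C2 forms at one end of the diene and C9-O7 forms at the other. C2-O7 drops to a single bond, C8-C6 drops to a single bond, C4-C9 drops to a single bond, and C6-C4 rises to a double bond. The product `FC(F)[C@H]1CC=C[C@@H](Cl)O1` is a six-membered ring with one oxygen in it.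

From these structures the forecaster reasoned that the two fluorines would make the aldehyde the electron-poor partner. It reasoned that the lone pair of the methoxy oxygen would feed electron density through the diene to C8. The forecaster thought that chlorine would be a much weaker donor and would leave C8 far less nucleophilic. It expected the methoxy member to have the lower barrier, and it guessed a size for the gap.

For the energies, unless something else is named, an energy here is an electronic energy at ωB97M-V/def2-TZVP on geometries from B3LYP-D3(BJ)/def2-SVP in the gas phase and a barrier is counted from the separated molecules. The members are compared by their exo transition states, and the endo ones are left out. On the order of the two members, the blind forecast that the methoxy member would have the lower barrier holds: the barrier in electronic energy above the separated molecules at ωB97M-V/def2-TZVP//B3LYP-D3(BJ)/def2-SVP in the gas phase for the methoxy member, 15.2 kcal/mol, is lower than that for the chloro member, 26.3 kcal/mol. The blind forecast of 5.0 kcal/mol for the gap by which the methoxy member would lie below the other, both barriers taken in electronic energy above the separated molecules at ωB97M-V/def2-TZVP//B3LYP-D3(BJ)/def2-SVP in the gas phase, came out 6.1 kcal/mol too small. In the calculation, the barrier in electronic energy above the separated molecules at ωB97M-V/def2-TZVP//B3LYP-D3(BJ)/def2-SVP in the gas phase of the chloro member lies 11.1 kcal/mol above that of the methoxy member.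

Now to the transition states of the two members. By bond order is meant the Wiberg bond order in the IAO basis, by charge the IAO charge, at B3LYP-D3(BJ)/def2-SVP. A chemist who has changed the group on C9 asks about C9-O7 to begin with. At the carbon of that new bond, the charge on C9 at the transition state of the methoxy member, 0.20 e, is more positive than that at the transition state of the chloro member, -0.02 e. At its oxygen, the charge on O7 at the transition state of the methoxy member, -0.49 e, is more negative than that at the transition state of the chloro member, -0.43 e. Then comes the other new bond, C8-C2. At the transition state of the methoxy member, C8-C2 is further along than C9-O7. For the evenness of the two new bonds, the synchronicity at the transition state of the methoxy member, 0.71, is smaller than that at the transition state of the chloro member, 0.83. Across the pair, the two members are about the same in the mean share of their change in bond order that the two forming bonds have made and the charge on C2, all at the transition state. The transition state is early in both members.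

Where the step ends comes next: the reaction energy in electronic energy between the separate, relaxed molecules of the two sides at ωB97M-V/def2-TZVP//B3LYP-D3(BJ)/def2-SVP in the gas phase for the methoxy member, -39.4 kcal/mol, is lower than that for the chloro member, -33.1 kcal/mol. The level used for the geometries gives its own pair of barriers: the barrier in electronic energy above the separated molecules at B3LYP-D3(BJ)/def2-SVP in the gas phase for the chloro member, 19.7 kcal/mol, is higher than that for the methoxy member, 8.9 kcal/mol.

Does the charge on O7 go along with the barrier in this pair?

In this pair the lower barrier in electronic energy above the separated molecules at ωB97M-V/def2-TZVP//B3LYP-D3(BJ)/def2-SVP in the gas phase goes with the more negative charge on O7 at the transition state.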